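Which bonds are made and broken in `O=c1o[cH:8][cH:7][cH:9][c:1]1C(F)(F)F.c1ccc([C:6]#[CH:4])nc1>>O=C1O[C@@H:8]2[CH:7]=[CH:9][C@@:1]1(C(F)(F)F)[C:6](c1ccccn1)=[CH:4]2`?

The step drawn here, read from left to right, is a Diels-Alder reaction of a 2-pyrone with an alkyne.

Two bonds have to be made, C1-C6 and C8-C4, each a new carbon-carbon bond between the two molecules. Nothing has to be broken outright; four bonds inside the two molecules change their order. Take the molecules one at a time.

The pyrone, `O=c1o[cH:8][cH:7][cH:9][c:1]1C(F)(F)F`, is a six-membered ring of five carbons and one oxygen. Walk round it from the ring oxygen: C8, which bears a hydrogen; C7 and C9, each with a hydrogen as well; C1, which carries the trifluoromethyl group; then the carbonyl carbon, which closes the ring back to the oxygen. Written with localised double bonds, the ring has C1-C9 and C7-C8 as double bonds and C9-C7 as a single bond. So C1 and C8 are the two ends of a chain of four carbons, and those ends are the ring atoms that react.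

The alkyne, `[CH:4]#[C:6]c1ccccn1`, is a pyridine ring with an ethynyl group on the carbon next to the ring nitrogen. C6 is the alkyne carbon joined to the pyridine ring, and C4 is the terminal carbon, which bears a hydrogen.

C1-C6 joins the carbon with the trifluoromethyl group to the carbon with the pyridine ring. C8-C4 joins the carbon next to the ring oxygen to the terminal alkyne carbon. C1-C9 drops to a single bond, C7-C8 drops to a single bond, and C9-C7 rises to a double bond. C6-C4, a triple bond in the alkyne, drops to a double bond.

The product has a new six-membered carbon ring, C1, C6, C4, C8, C7, C9, and the carbonyl carbon and ring oxygen now form a bridge between C1 and C8. C1 now bears four carbons, and C8 bears the ring oxygen, its hydrogen, C7 and C4.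

B3LYP-D3(BJ)/def2-SVP for energies, geometries and harmonic frequencies alike, ideal gases at 298.15 K and 1 atm each; in this class two molecules meet at the saddle point, and barriers count from the separated molecules.

A Gibbs free energy of activation adds to the electronic barrier the changes in zero-point energy, thermal enthalpy and, times minus the temperature, entropy.

The barrier goes from 14.2 kcal/mol in electronic energy to 28.2 kcal/mol in free energy: by +14.0 kcal/mol.

The entropy term alone comes to +13.8 kcal/mol: at the saddle point two molecules move as one unit, and free motion has turned into vibration.

157 reactions of the class are counted: their median correction is +13.5 kcal/mol, and four of five run from +12.4 kcal/mol to +14.8 kcal/mol; here it lies inside that range.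

A margin of 1.3 kcal/mol around the electronic barrier plus 13.5 kcal/mol took in at least four in five of these reactions: keep it for a further reaction.

Here: 14.2 kcal/mol plus 13.5 kcal/mol makes 27.7 kcal/mol, against 28.2 kcal/mol computed: 0.5 kcal/mol apart, inside the margin. On the same geometries the more reliable ωB97M-V/def2-TZVP gives this step an electronic barrier of 22.7 kcal/mol.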